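`C[Si](C)(C)[C:2]1=[CH:1][CH2:9][S:6](=O)(=O)[C@H:8]1C`

The question is which bonds this step changes and what barrier it carries. A trimethylsilyl group sits on C2 and a methyl group on C8 of the reactant `C[Si](C)(C)[C:2]1=[CH:1][CH2:9][S:6](=O)(=O)[C@H:8]1C`. C8 also bears one hydrogen, is a stereocentre as drawn, and is bonded to C2. S6, with its two oxo oxygens, stands between C8 and C9. C9 is a methylene carbon bonded to C1. C1 bears one hydrogen and is joined to C2 by a double bond. These five atoms, C2, C1, C9, S6 and C8, make up a five-membered ring, and the two carbons bonded to sulfur differ in what they carry: a methyl group and a hydrogen on C8, two hydrogens on C9. The reaction as drawn is `C[Si](C)(C)[C:2]1=[CH:1][CH2:9][S:6](=O)(=O)[C@H:8]1C>>C[Si](C)(C)/[C:2](=[CH:8]\C)[CH:1]=[CH2:9].O=[S:6]=O`. The step drawn here, read from left to right, is a cheletropic loss of sulfur dioxide from a 3-sulfolene to a diene.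

Both bonds that hold sulfur in the ring are lost: C8-S6 breaks and C9-S6 breaks. S6 leaves with both of its oxygens as sulfur dioxide, `O=S=O`. Among the four carbons that remain, C8-C2 rises to a double bond, C1-C9 rises to a double bond, and C2-C1 drops to a single bond. The silyl group stays on C2 and the methyl group stays on C8 throughout. The organic product `C[Si](C)(C)/[C:2](=[CH:8]\C)[CH:1]=[CH2:9]` is an open-chain diene: C8 now ends one double bond with its methyl group and one hydrogen, C2 and C1 are the two inner carbons, with the silyl group on C2 and one hydrogen on C1, and C9 is a terminal methylene.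

Barriers from the reactant at its lowest located minimum, in electronic energy, in the gas phase, on geometries optimised at B3LYP-D3(BJ)/def2-SVP. 19.9 kcal/mol at B3LYP-D3(BJ)/def2-SVP, 25.4 kcal/mol at B3LYP-D3(BJ)/def2-TZVP: this step's barrier moves by +5.5 kcal/mol between the two. In its class, 477 steps computed alike, the same change comes to +5.2 kcal/mol in the median and to between +3.7 kcal/mol and +6.3 kcal/mol in eight of ten: this step lies inside that span. Add the class's median to a barrier at B3LYP-D3(BJ)/def2-SVP: in eight of ten or more of these steps the sum lay within 1.5 kcal/mol of the barrier at B3LYP-D3(BJ)/def2-TZVP; on a next step of the class allow for as much. For this step too the sum came within the allowance: 25.1 kcal/mol, 0.3 kcal/mol from its barrier at B3LYP-D3(BJ)/def2-TZVP. B3LYP-D3(BJ)/def2-TZVP puts this step's barrier too low: on the same geometries ωB97M-V/def2-TZVP gives 34.3 kcal/mol.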